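What happens when this four-membered ring opens, and how high is the way over?

That is a good one, so let us take it slowly and begin at the reactant end of the path, with the ring as drawn: `CC(C)[C@H:4]1[CH2:6][C:9](C(F)(F)F)=[N:8]1`. The molecule is a four-membered ring with one nitrogen atom in it. Walk round it: N8 is double-bonded to C9, C9 is joined to the methylene carbon C6, C6 is joined to C4, and C4 is bonded back to N8. C4 carries the isopropyl group and C9 carries the trifluoromethyl group.

The step as drawn runs `CC(C)[C@H:4]1[CH2:6][C:9](C(F)(F)F)=[N:8]1>>CC(C)/[CH:4]=[N:8]\[C:9](C(F)(F)F)=[CH2:6]`. As drawn, from left to right, this step is a four-electron ring opening of a 1-azetine.

Now set the two sides against each other. C6-C4 breaks, so the ring opens. In the drawing N8-C4 rises to a double bond, C6-C9 rises to a double bond, and C9-N8 drops to a single bond. The open chain carries the isopropyl group on C4 and the trifluoromethyl group on C9. The drawings leave two matters open: where the transition state lies, and how high the barrier is.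

To follow the path, two conventions come in. Unless something else is named, barriers are counted from the minimum at the reactant end of the path and given in electronic energy, in the gas phase, at B3LYP-D3(BJ)/def2-SVP. Bond orders are Wiberg bond orders in the IAO basis and charges are IAO charges. The path runs in one stage.

Keep your eye on C6-C4, the bond that breaks. Once 24% of the stretch of the path in which the bonds change lies behind, the electronic energy at B3LYP-D3(BJ)/def2-SVP in the gas phase has come to 32.9 kcal/mol above the minimum at the reactant end of the path; C6-C4 measures 2.00 Å (bond order 0.75).

Where does the transition state lie? The transition state comes at 38% of the stretch of the path in which the bonds change. How far has C6-C4 stretched at that place? Once 38% of the stretch of the path in which the bonds change lies behind, the electronic energy at B3LYP-D3(BJ)/def2-SVP in the gas phase has come to 37.3 kcal/mol above the minimum at the reactant end of the path; C6-C4 measures 2.15 Å (bond order 0.54).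

How high is the barrier? The calculation gives a barrier of 37.3 kcal/mol at B3LYP-D3(BJ)/def2-SVP in the gas phase, in electronic energy, above the minimum at the reactant end of the path. Beside it stands a barrier of 40.6 kcal/mol at ωB97M-V/def2-TZVP//B3LYP-D3(BJ)/def2-SVP in the gas phase, in electronic energy, above the minimum at the reactant end of the path.

And how far has the bond change come at the transition state? Judged by how far the bond change has come at the transition state, 46% (under 40% early, over 60% late), the transition state is central; the per cent of the stretch says where it lies on the way, which is another measure. At which place in the stretch is C6-C4 changed by half? C6-C4 is half changed at 40% of the stretch of the path in which the bonds change.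

Now look at C6-C4 once more, on the other side of the transition state. Once 96% of the stretch of the path in which the bonds change lies behind, the electronic energy at B3LYP-D3(BJ)/def2-SVP in the gas phase has come to 7.6 kcal/mol above the minimum at the reactant end of the path; C6-C4 measures 2.71 Å (bond order 0.08).

The path goes on beyond the point at 96% of that stretch: the energy there is still 14.8 kcal/mol above the minimum at the product end of the path. The computed step has a -7.2 kcal/mol reaction energy at B3LYP-D3(BJ)/def2-SVP in the gas phase, in electronic energy, between the minima at the two ends of the path.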